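The question is which way round the alkyne adds to the nitrile oxide, and what barrier each orientation has.

Begin with the two partners as drawn. In `CC[C:7]#[N+:3][O-:6]` an ethyl group sits on C7, C7 is joined to N3 by a triple bond, and N3 carries O6; N3 bears the formal positive charge and O6 the formal negative one. In `C1CC1[C:5]#[CH:2]` the triple bond runs between C5 and C2: C5 carries the three-membered cyclopropyl ring and C2 carries a hydrogen. The dipole has two ends, C7 and O6, and the alkyne offers them two carbons, one substituted and one terminal.

Two orientations follow from this, and each forms two new bonds and closes a five-membered isoxazole ring. The substituted carbon at carbon path is `CC[C:7]#[N+:3][O-:6].C1CC1[C:5]#[CH:2]>>CC[c:7]1[n:3][o:6][cH:2][c:5]1C1CC1`: C7-C5 forms and O6-C2 forms, giving `CCc1nocc1C1CC1`, with the ethyl group and the cyclopropyl ring on neighbouring ring carbons. The substituted carbon at oxygen path is `CC[C:7]#[N+:3][O-:6].C1CC1[C:5]#[CH:2]>>CC[c:7]1[n:3][o:6][c:5](C2CC2)[cH:2]1`: C7-C2 forms and O6-C5 forms, giving `CC[c:7]1[cH:2][c:5](C2CC2)[o:6][n:3]1`, where the cyclopropyl ring stands on C5 next to O6, and C2 with its hydrogen lies between C5 and C7.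

The forecaster reasoned that C7 would be the electrophilic end of the dipole and would seek the terminal carbon C2. It thought that the cyclopropyl group would donate through its bent bonds and reinforce that pairing, leaving O6 to C5. The forecaster argued that the carbon-carbon bond would form ahead of the carbon-oxygen bond, and that a cyclopropyl group on the carbon meeting C7 would run into the ethyl group there. It also reasoned that the longer contact at oxygen should tolerate the substituent on C5. The forecaster expected that the substituted carbon at oxygen path would have the lower barrier, and it guessed a definite size for the gap.

Unless the sentence names something else, read every energy as electronic energy at ωB97M-V/def2-TZVP on geometries from B3LYP-D3(BJ)/def2-SVP in the gas phase and every barrier as measured from the separated molecules. On the two barriers: the blind forecast that the substituted carbon at oxygen path would have the lower barrier holds: the barrier in electronic energy above the separated molecules at ωB97M-V/def2-TZVP//B3LYP-D3(BJ)/def2-SVP in the gas phase on the substituted carbon at carbon path, 16.4 kcal/mol, is higher than that on the substituted carbon at oxygen path, 14.9 kcal/mol. As for the size of the separation, the blind forecast of 3.0 kcal/mol for the gap by which the substituted carbon at oxygen path would lie below the other, both barriers taken in electronic energy above the separated molecules at ωB97M-V/def2-TZVP//B3LYP-D3(BJ)/def2-SVP in the gas phase, came out 1.5 kcal/mol too large, which counts as a hit.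

Between the rival paths, the barrier in electronic energy above the separated molecules at ωB97M-V/def2-TZVP//B3LYP-D3(BJ)/def2-SVP in the gas phase of the substituted carbon at carbon path lies 1.5 kcal/mol above that of the substituted carbon at oxygen path. The substituted carbon at oxygen path is favoured over the substituted carbon at carbon path, of the paths computed.

What distinguishes the two transition states? The bonds under construction are the place to start. Bond orders are Wiberg bond orders in the IAO basis and charges are IAO charges, at B3LYP-D3(BJ)/def2-SVP. On each path the reacting atoms form a ring of five atoms at the transition state. The transition state is early in both paths. For the two new bonds of the substituted carbon at carbon path, C7-C5 has covered 22% of the way to its product bond order at the transition state of the substituted carbon at carbon path, and O6-C2 has covered 19% of the way to its product bond order. Read as a pair, at the transition state of the substituted carbon at carbon path, C7-C5 and O6-C2 are about equally far along. Over on the substituted carbon at oxygen path, C7-C2 has covered 22% of the way to its product bond order at the transition state of the substituted carbon at oxygen path, and O6-C5 has covered 14% of the way to its product bond order.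

The charges come next, atom by atom, beginning with the two ends of the dipole. At the carbon end, the charge on C7 at the transition state of the substituted carbon at oxygen path, 0.03 e, and that at the transition state of the substituted carbon at carbon path, 0.03 e, are about the same. At the oxygen end, the charge on O6 at the transition state of the substituted carbon at oxygen path, -0.34 e, is more negative than that at the transition state of the substituted carbon at carbon path, -0.31 e. The alkyne carbons complete the set. The substituted carbon at carbon path shows a charge of -0.07 e on C5 at the transition state of the substituted carbon at carbon path and a charge of -0.19 e on C2. The substituted carbon at oxygen path shows a charge of -0.27 e on C2 at the transition state of the substituted carbon at oxygen path and a charge of 0.01 e on C5.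

Beyond the transition states stand the two isoxazoles themselves. For the overall change, the reaction energy in electronic energy between the separate, relaxed molecules of the two sides at ωB97M-V/def2-TZVP//B3LYP-D3(BJ)/def2-SVP in the gas phase on the substituted carbon at oxygen path, -85.8 kcal/mol, is lower than that on the substituted carbon at carbon path, -82.1 kcal/mol. The last comparison returns to the barriers: the barrier in electronic energy above the separated molecules at B3LYP-D3(BJ)/def2-SVP in the gas phase on the substituted carbon at carbon path, 12.2 kcal/mol, is higher than that on the substituted carbon at oxygen path, 10.6 kcal/mol.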